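The groups around the reacting atoms can be read from `c12ccccc2NC(/C1=C/c1c(OC)c2ccccc2[n:9]n1)=O.C[CH2:5][Br:6]>>c1(OC)c(n[n+:9]([CH2:5]C)c2ccccc12)/C=C1\c2ccccc2NC1=O.[Br-:6]`. N9 is a ring nitrogen of the substrate, bonded to a second ring nitrogen and to a carbon of the fused benzene ring. That second nitrogen is bonded to the ring carbon that carries the alkene link to the five-membered lactam ring, and the next ring carbon bears the methoxy group. In the bromoethane, C5 carries Br6, a methyl group and two hydrogens.

Which bonds change? N9-C5 forms and C5-Br6 breaks. The product side holds a cation with its positive charge on N9 and a bromide anion.

What happens here is an SN2 attack on an alkyl halide by the ring nitrogen of a pyridine-type ring.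

What should that cost? The forecaster reasoned that making two ions from two neutral molecules would be costly. It expected the neighbouring ring nitrogen and the fused ring to reduce the basicity of N9. The large conjugated framework should spread the positive charge and lower the barrier somewhat. The forecaster judged that the methyl group on C5 and a hydrogen on the fused ring would hinder the attack and raise the barrier.

What should the saddle point look like? The forecaster reasoned that the cost of separating charge would delay the transition state. It expected the carbon-bromine bond to be substantially stretched and the new bond to be fairly advanced.

Now the structures themselves. The bromoethane shows C5-Br6 measuring 1.96 Å at the path's start. The saddle point has lengths of 1.94 Å for N9-C5 and 2.55 Å for C5-Br6 at the saddle. The ethylated cation has N9-C5 of length 1.47 Å at the path's end. The blind guess of 2.02 Å for N9-C5 in the transition state turned out 0.08 Å too long. On the carbon-bromine side, the guess of 2.50 Å for C5-Br6 turned out 0.05 Å too short.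

The next question concerns the electrons shared in these two bonds. The charges and the Wiberg bond orders are those of GFN2-xTB. The optimised saddle point carries an N9-C5 bond order of 0.41 at the saddle point and a C5-Br6 bond order of 0.43.

How high is the climb to this structure? The zero is the separate molecules, with gas-phase electronic energy, unless said otherwise. Both energies and geometries were produced by the neural network potential OrbMol v2. The calculation finds for this step a barrier that comes to 25.9 kcal/mol. The blind forecast of 31.0 kcal/mol for the barrier turned out 5.1 kcal/mol too high. The path was traced from a single initial conformer. The potential was trained to match ωB97M-V with def2-TZVPD.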